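Take the drawing and nothing else. The reaction as drawn is `[CH-:8]=[NH2+:3].CC(O)C(N)[CH3:6]>>CC(O)C(N)[CH2:6][CH2:8][NH2:3]`. One partner, `[CH-:8]=[NH2+:3]`, is a single carbon, C8, bearing one hydrogen and a formal negative charge, double-bonded to N3, a nitrogen with two hydrogens and a formal positive charge. The other partner, `CC(O)C(N)[CH3:6]`, is an open chain. C6 is its terminal methyl carbon, and H6 is one of the three hydrogens on it. The carbon next to C6 bears an amino group; the carbon beyond that one bears a hydroxyl group and a methyl group. In the product, `CC(O)C(N)[CH2:6][CH2:8][NH2:3]`, C6 is a methylene group joined to C8, and C8 carries the former H6, its own hydrogen and an amino group.

What has to change? C8-H6 forms. C6-C8 forms. C6-H6 breaks. C8-N3 drops to a single bond. As drawn, C8 ends up between C6 and H6. In the transition state of the calculation, three of the four named atoms form a ring, and one of the changing bonds lies outside it.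

A sceptic wants several things settled. Where on the path does the transition state lie? How high is it? How far has each bond come there, set against the others? Answers need a yardstick. The bond orders are of Wiberg's kind, in the IAO basis. For the energies, unless something else is named, an energy here is an electronic energy at B3LYP-D3(BJ)/def2-SVP in the gas phase, and a barrier is counted from the complex of the two partners.

The three distances around H6 are what there is to watch. At 2% of the stretch of the path in which the bonds change the electronic energy at B3LYP-D3(BJ)/def2-SVP in the gas phase is 20.2 kcal/mol above the complex of the two partners, with C8-H6 at 1.90 Å (bond order 0.05), C6-C8 at 2.47 Å (0.06), C6-H6 at 1.08 Å (0.91).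

Next comes the saddle point. Where does it stand? The transition state lies at 62% of the stretch of the path in which the bonds change, and judged by how far the bond changes have come, the transition state is central. What do the same three bonds look like there? In the optimised structure, at 62% of the stretch of the path in which the bonds change the electronic energy at B3LYP-D3(BJ)/def2-SVP in the gas phase is 49.3 kcal/mol above the complex of the two partners, with C8-H6 at 1.31 Å (bond order 0.46), C6-C8 at 1.95 Å (0.46), C6-H6 at 1.27 Å (0.46).

How high is this saddle point, and what does a second level of theory give for it? The calculation finds a 49.3 kcal/mol barrier in electronic energy above the complex of the two partners at B3LYP-D3(BJ)/def2-SVP in the gas phase, and beside it a 48.9 kcal/mol barrier in electronic energy above the complex of the two partners at ωB97M-V/def2-TZVP//B3LYP-D3(BJ)/def2-SVP in the gas phase.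

Is there an intermediate to reckon with? The path runs in one stage.

Now the sequence. Do the bonds stand at one stage of their change at the saddle point? At the transition state, C8-H6 and C6-C8 are about equally far along, and at the transition state, C6-H6 and C8-H6 are about equally far along. And where does each bond pass the middle of its change? C6-H6 reaches half of its change at 61% of the stretch of the path in which the bonds change, C8-H6 reaches half of its change at 62% of that stretch, and C6-C8 reaches half of its change at 64% of that stretch.

One more look at the three bonds remains, beyond the saddle point. At 96% of the stretch of the path in which the bonds change the electronic energy at B3LYP-D3(BJ)/def2-SVP in the gas phase is 7.5 kcal/mol above the complex of the two partners, with C8-H6 at 1.11 Å (bond order 0.91), C6-C8 at 1.80 Å (0.88), C6-H6 at 1.83 Å (0.03). At 96% of that stretch the path is not yet at its end: the energy there lies 50.9 kcal/mol above the minimum at the product end of the path. For the step as a whole, the calculation gives a reaction energy of -43.4 kcal/mol in electronic energy between the minima at the two ends of the path at B3LYP-D3(BJ)/def2-SVP in the gas phase.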